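Note to self: groups at the reacting atoms, straight from the drawing. In `C[C:6](C)=[C:3]=O.C[C:4]#[C:2]C>>C[C:6]1(C)[C:3](=O)[C:4](C)=[C:2]1C`, C6 carries two methyl groups, C3 carries the oxygen, and C4 and C2 carry one methyl group each. As drawn, from left to right, this step is a [2+2] cycloaddition of a ketene with an alkyne to a cyclobutenone.

The ketene is `C[C:6](C)=[C:3]=O`. C3 stands between C6 and the oxygen and is double-bonded to each of them, and neither of those two carbons bears a hydrogen. The alkyne is `C[C:4]#[C:2]C`: C4 and C2 are joined by the triple bond, and each has a methyl group as its one other neighbour. This alkyne has the same group at both ends, so the drawing gives the same product whichever of its carbons meets C3. In both molecules, the hydrogens sit on the methyl groups alone, and none of them moves. Nothing is lost and nothing is added: every atom of the two reactants is found again in the product.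

Two bonds form. C6-C2 joins the ketene carbon with the two methyl groups to one alkyne carbon, and C3-C4 joins the middle carbon of the ketene to the other alkyne carbon. C6-C3 drops to a single bond. C4-C2 drops to a double bond. The carbon-oxygen double bond at C3 stays as drawn.

The product `C[C:4]1=[C:2](C)[C:6](C)(C)[C:3]1=O` is a four-membered carbon ring. In it, C3 is a ketone carbon, C6 is a saturated carbon holding two methyl groups and two ring bonds, and the ring double bond lies between C4 and C2, each with its methyl group.

On geometries from B3LYP-D3(BJ)/def2-SVP throughout: electronic energies in the gas phase, with barriers from the separated molecules. +6.5 kcal/mol: by so much this step's barrier moves from B3LYP-D3(BJ)/def2-SVP, 18.5 kcal/mol, to ωB97M-V/def2-TZVP, 25.0 kcal/mol. That move has a median of +6.7 kcal/mol in its class (70 steps computed alike) and runs from +5.8 kcal/mol to +8.1 kcal/mol in eight of ten: this step lies inside that span. The barrier at B3LYP-D3(BJ)/def2-SVP with the class's median added came within 1.4 kcal/mol of the barrier at ωB97M-V/def2-TZVP in eight of ten or more of these steps: allow for as much on a next step of the class. This step's own sum, 25.2 kcal/mol, misses its barrier at ωB97M-V/def2-TZVP by 0.2 kcal/mol: within the allowance; taken as it is, the barrier at B3LYP-D3(BJ)/def2-SVP misses that at ωB97M-V/def2-TZVP by 6.5 kcal/mol; this step is one of the 70 steps counted.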